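`C[N+:8](=[CH2:9])[N-:3]C(=O)C(F)(F)F.FC(F)(F)C[C:6]#[CH:1]>>C[N:8]1[CH2:9][C:6](CC(F)(F)F)=[CH:1][N:3]1C(=O)C(F)(F)F`

`C[N+:8](=[CH2:9])[N-:3]C(=O)C(F)(F)F.FC(F)(F)OC[C:6]#[CH:1]>>C[N:8]1[CH2:9][C:6](COC(F)(F)F)=[CH:1][N:3]1C(=O)C(F)(F)F`

As drawn, from left to right, either reaction is a 1,3-dipolar cycloaddition of an azomethine imine to an alkyne.

One atom separates the two alkynes: the trifluoromethoxy member has an oxygen between the methylene and the trifluoromethyl end, and in the trifluoromethyl member that methylene is bonded straight to the trifluoromethyl carbon. Everything else is common to both reactions. The azomethine imine is one and the same molecule in each. Its methylene end is C9, bonded to the positively charged N8, which carries a methyl group. N8 is bonded in turn to the negatively charged N3, which carries a trifluoroacetyl group. Each alkyne is terminal: C1 bears the hydrogen, and C6 bears the methylene that leads to the changed group.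

Two new bonds form in both reactions: C9-C6 joins the methylene end to the inner alkyne carbon, and N3-C1 joins the acylated nitrogen to the terminal carbon. No bond breaks as drawn. C9-N8 drops to a single bond, and C6-C1 is triple in the alkyne and double in the product.

The changed group sits further off. It hangs on the methylene attached to C6, an atom that gains a bond, so it stands one carbon away from the reacting atoms, and no bond to it forms or breaks.

Each product is a neutral five-membered ring with two neighbouring nitrogens and one carbon-carbon double bond. One nitrogen bears the methyl group, the other the trifluoroacetyl group, and the ring carbon from the inner alkyne position bears the side chain with the changed group.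

A gap is called only where it is larger than 1.0 kcal/mol; each structure is the one optimised in the gas phase, with the solvent model added by a single-point calculation; for either member a barrier is the height above the separated molecules; all barriers here are electronic energies from one level, B3LYP-D3(BJ)/def2-SVP. In the gas phase the calculation gives 5.6 kcal/mol for the trifluoromethyl member and 2.9 kcal/mol for the trifluoromethoxy member: the two lie 2.7 kcal/mol apart, and the trifluoromethoxy member has the lower barrier. For the trifluoromethyl member the barrier in a conductor-like polarizable continuum model of acetonitrile is 10.3 kcal/mol, for the trifluoromethoxy member it is 8.1 kcal/mol: the two lie 2.2 kcal/mol apart, and the trifluoromethoxy member has the lower barrier. The change from the gas phase to the conductor-like model of acetonitrile moves the trifluoromethyl member's barrier by +4.7 kcal/mol and the trifluoromethoxy member's by +5.2 kcal/mol; the gap between the two, counted as the trifluoromethoxy member's barrier less the trifluoromethyl member's, changes from -2.7 kcal/mol to -2.2 kcal/mol, by 0.5 kcal/mol. With 150 pairs of 171 reactions of this class counted, a single barrier moves by a median of 3.3 kcal/mol, the gap of a pair by a median of 0.6 kcal/mol, signs left aside; eight of ten gaps stay within 1.2 kcal/mol; taken over the 104 pairs whose gap is called in the gas phase: the same order in the conductor-like model of acetonitrile in 83, the other order in none, too close to call in 21; this pair is among those counted. Turning to a further pair of the class, what the gap is in the gas phase serves as the estimate in the conductor-like model of acetonitrile, and eight of ten stay within 1.2 kcal/mol of that; the barriers themselves move at least twice as far: 3.3 kcal/mol in the median against 0.6 kcal/mol; how true the continuum model is lies outside these numbers. With 0.5 kcal/mol, the move of this pair's gap lies within the allowance of 1.2 kcal/mol; and the order stands: the lower barrier is the trifluoromethoxy member's in the gas phase and in the conductor-like model of acetonitrile.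

How often such an estimate holds was counted on some computed cases of the class; for further cases it may hold less often.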